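Start with what sits on the reacting atoms in `[CH:4]#[N+:6][NH-:7].CCN(C)[C:1]#[N:9]>>CCN(C)[c:1]1[nH:7][n:6][cH:4][n:9]1`. As drawn, from left to right, this step is a 1,3-dipolar cycloaddition of a nitrile imine to a nitrile. In the nitrile imine, C4 carries one hydrogen and a triple bond to N6; N6 has the formal plus charge, and N7, bonded to it, carries one hydrogen and the formal minus charge. In the nitrile, C1 has a triple bond to N9 and a single bond to an amino nitrogen bearing an ethyl and a methyl group, while N9 carries nothing else. Two bonds form between the molecules: C4-N9 forms, and N7-C1 forms. The triple bonds C4-N6 and N9-C1 each drop to a double bond. The formal charges on N6 and N7 are gone. What is new in the product is the ring through C1, N7, N6, C4 and N9, with the amino group on C1 and a hydrogen each on N7 and C4. In this class two molecules meet at the saddle point; its barriers here are measured from the separated molecules, at B3LYP-D3(BJ)/def2-SVP, on that level's own geometries and harmonic frequencies, each gas ideal at 1 atm, 298.15 K. Zero-point energy, thermal enthalpy and entropy all change on the way up; the first two changes, and minus the temperature times the third, make the electronic barrier a free energy of activation. This step has an electronic barrier of 3.7 kcal/mol; in free energy it stands at 17.2 kcal/mol: a correction of +13.5 kcal/mol. Two molecules become one unit at the saddle point, so free motion turns into vibration: the entropy term alone comes to +12.5 kcal/mol. +13.2 kcal/mol is the median correction over 39 of the class's steps, and +12.2 kcal/mol to +14.0 kcal/mol holds four in five of them; the step told here lies inside that range. Adding 13.2 kcal/mol to the electronic barrier of each of these steps gave the one in free energy to within 1.0 kcal/mol in at least four cases in five: the margin to keep. 3.7 kcal/mol plus 13.2 kcal/mol makes 16.9 kcal/mol; computed: 17.2 kcal/mol; the gap, 0.3 kcal/mol, lies inside the margin.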